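Which bonds form and break in this step? That is a good place to begin, and the drawing answers it: `[CuH:5]<-1(<-[C:1]2N(C=CN2c2c(C)cc(cc2C)C)c2c(cc(cc2C)C)C)<-[CH2:3]=[CH:4]1CN1CCN(CC1)c1nc2ccccc2s1>>[Cu:5](<-[C:1]1N(C=CN1c1c(C)cc(cc1C)C)c1c(C)cc(C)cc1C)[C@@H:4](CN1CCN(c2nc3ccccc3s2)CC1)[CH3:3]`. By the drawing, C3-H5 forms while Cu5-H5 and Cu5-C3 break. The drawing shows an insertion of an alkene into a copper-hydrogen bond that leaves copper on the inner carbon. Keep your eye on Cu5, on H5 and on the carbons C3 and C4, as the whole story happens among these atoms.

Now look at what sits on the metal. In the starting complex Cu5 bears a dimesityl imidazolylidene carbene. Beside that ligand, Cu5 carries H5 directly and holds the alkene C3-C4 side-on. C3 is the terminal carbon of this alkene, with hydrogens of its own, while C4 carries a methylene link to a piperazine ring. The other nitrogen of that ring bears a benzothiazole, a benzene ring fused to a thiazole. The piperazine and the benzothiazole appear unchanged on both sides of the drawing, and the ligand ring does too.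

Next, read the other side of the step. At the finish Cu5 sits on C4, which now carries a methyl group, its own hydrogen and the piperazine side chain. Copper thus ends as an alkyl complex. The direction of addition was set by the drawing and not found by the calculation, and the direction with Cu5 on C3 is not told here. No other reactive group of the molecule was tried.

Before we turn to the shape, here is where the figures come from. Both energies and geometries were obtained with a neural network potential, OrbMol v2; OrbMol v2 imitates ωB97M-V/def2-TZVPD, and a small network taught at this level on similar steps corrected geometries and energies alike. The drawing leaves several questions open, and these figures answer them.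

How far has H5 travelled by the top? Cu5-H5 moves from 1.57 Å at the outset to 1.61 Å at the top, and at the top C3-H5 measures 1.58 Å. Does the metal keep its grip on C3 along the way? Cu5-C3 moves from 2.00 Å at the outset to 2.01 Å at the top. What happens to the alkene itself? At the outset C4-C3 is 1.39 Å, at the top 1.45 Å. Does the ligand stay on copper? At the top Cu5-C1 reads 1.91 Å. And what about the finish? Bond lengths at the end are left out, as too few were checked.

How tall is the step, then? Gas-phase electronic energy is meant, measured from the starting form. The alkene and H5 have to cross a barrier of 13.7 kcal/mol. The barrier comes from a single starting conformer. Where does the path end up? The step ends 22.3 kcal/mol below its start. From the finish, that leaves 36.0 kcal/mol for the reverse step. Zero-point energy is not part of the electronic energies, and a hydrogen moves in this step. All three points were computed with paired spins, as a singlet. Finally, what about the rest of the catalytic cycle around this step? The remaining steps of the cycle were not computed.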